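Let us begin at the reactant end of the path, with every bond still as drawn. You have `C1O[C@@H:9]2[C@H:2]1[C@@H:6]2[CH3:7]`, a bicycle in which a three-membered carbon ring and a four-membered ring holding the oxygen share one edge. The three-membered ring is made of C2, C6 and C9. The shared edge is C2-C9. C6 is the ring carbon outside the shared edge, and it carries two things: the hydrogen H6 and the methyl carbon C7.

Now look at the products, `[CH4:7]` and `C1O[CH:9]=[C:6]=[CH:2]1`. What has to happen to get there? Methane leaves, so the methyl group takes H6 along. C7-H6 forms. C6-H6 breaks. C7-C6 breaks. That strips C6 of both substituents. The shared edge goes as well: C2-C9 breaks, so the two small rings merge into one five-membered ring. In that ring C6 is drawn with a double bond to each neighbour: C6-C2 rises to a double bond, and C6-C9 rises to a double bond.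

So you have four bonds made or broken and several things to ask. Do the loss of methane and the opening of the shared edge run side by side, or one after the other? Where on the path is the top? And how high is it?

Two conventions, so that you can read what comes. For the bonds, the bond orders are of Wiberg's kind, in the IAO basis and the charges are IAO charges. For the energies, what follows is electronic energy at B3LYP-D3(BJ)/def2-SVP in the gas phase wherever nothing else is named, with each barrier counted from the minimum at the reactant end of the path.

Where is the top? Go straight to it and look at two places in the molecule, the triangle of C6, C7 and H6 where methane is being put together, and the shared edge. The calculation finds that at 28% of the stretch of the path in which the bonds change the electronic energy at B3LYP-D3(BJ)/def2-SVP in the gas phase is 93.8 kcal/mol above the minimum at the reactant end of the path, with C7-H6 at 1.30 Å (bond order 0.40), C6-H6 at 1.24 Å (0.52), C7-C6 at 2.17 Å (0.53), C2-C9 at 1.61 Å (0.81). Compare for yourself the numbers for the three bonds around H6 and C7 with those for the ring bond.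

How high is that? The calculation gives a barrier of 93.8 kcal/mol in electronic energy above the minimum at the reactant end of the path at B3LYP-D3(BJ)/def2-SVP in the gas phase. A second treatment of the same geometries gives a barrier of 96.1 kcal/mol in electronic energy above the minimum at the reactant end of the path at ωB97M-V/def2-TZVP//B3LYP-D3(BJ)/def2-SVP in the gas phase.

Now the sequence. For the new bond of methane and the shared edge of the rings, the calculation finds that along the path C7-H6 changes before C2-C9.

What is left to look at beyond the top? Keep your eye on the same two places, and ask of each how things stand close to the product end of the stretch. Is methane there a finished molecule? What of the shared edge? The calculation finds that at 98% of the stretch of the path in which the bonds change the electronic energy at B3LYP-D3(BJ)/def2-SVP in the gas phase is 56.2 kcal/mol above the minimum at the reactant end of the path, with C7-H6 at 1.09 Å (bond order 0.93), C6-H6 at 2.05 Å (0.04), C7-C6 at 2.79 Å (0.03), C2-C9 at 2.01 Å (0.29).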